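On the reacting atoms of `O=[C:5]=[O:1].C=N[CH2:4][NH2:2]>>O=[CH:5][OH:1].[H]/[N:2]=[CH:4]/N=C` sit, as drawn, two oxygens at C5 of carbon dioxide and, at C4 of the second molecule, an amino group and an imine nitrogen. A carbon-hydrogen bond forms, a hydrogen-oxygen bond forms, a carbon-hydrogen bond breaks, a hydrogen-nitrogen bond breaks, a carbon-nitrogen single bond becomes a double bond and a carbon-oxygen double bond becomes a single bond: this pattern the step shares with the other members of its class, steps that start from two molecules, all from a public data set, all recomputed alike. In the steps of one class the same bonds change and the same ones share an atom; the members have at most 9 non-hydrogen atoms. Carbon dioxide has C5 as its central carbon, joined by double bonds to O1 and to a second oxygen, and it brings no hydrogen of its own. The second molecule is an open chain of four heavy atoms: a methylene end doubly bonded to a nitrogen, that nitrogen singly bonded to C4, and C4 singly bonded to N2 of the amino group. C4 bears H4 and one further hydrogen; N2 bears H2 and one further hydrogen. Both hydrogens that change partners come from this molecule, from the two neighbouring atoms C4 and N2. H4-C4 breaks and C5-H4 forms. H2-N2 breaks and O1-H2 forms. C4-N2 rises to a double bond and C5-O1 drops to a single bond. The reacting atoms form a ring of six atoms at the saddle point. Two molecules result: formic acid, `O=[CH:5][OH:1]`, where C5 now bears the former H4 and O1 is a hydroxyl oxygen, and `[H]/[N:2]=[CH:4]/N=C`, an open chain with the new double bond between C4 and N2. Geometries from B3LYP-D3(BJ)/def2-SVP; on them electronic energies in the gas phase, barriers from the separated molecules. The barrier of this step: 39.1 kcal/mol at B3LYP-D3(BJ)/def2-SVP; 49.6 kcal/mol at ωB97M-V/def2-TZVP; the move, +10.5 kcal/mol. Among the 47 steps of its class computed alike the median move is +9.7 kcal/mol; between +8.6 kcal/mol and +10.5 kcal/mol lie eight of ten: this step lies at the upper edge of that span. For a next step computed alike expect the barrier at ωB97M-V/def2-TZVP within 1.1 kcal/mol of its barrier at B3LYP-D3(BJ)/def2-SVP plus the class's median: eight of ten or more of the counted steps lay inside. On this step itself the barrier at B3LYP-D3(BJ)/def2-SVP lies 10.5 kcal/mol from the one at ωB97M-V/def2-TZVP; the median added brings it to 48.8 kcal/mol, 0.8 kcal/mol away: within the allowance. The 47 steps counted include this step.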